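`O=[N+]([O-])c1ccc([C:9]#[N+:1][CH2-:6])cc1.c1coc([C:7]#[CH:8])c1`

Which bonds have to be made and broken between the labelled atoms C9, C7, C6 and C8 of `O=[N+]([O-])c1ccc([C:9]#[N+:1][CH2-:6])cc1.c1coc([C:7]#[CH:8])c1>>O=[N+]([O-])c1ccc([C:9]2=[N:1][CH2:6][CH:8]=[C:7]2c2ccco2)cc1`? The step drawn here, read from left to right, is a 1,3-dipolar cycloaddition of a nitrile ylide to an alkyne. You make two bonds, C9-C7 and C6-C8, and you break none outright.

What are the two molecules? On the left stands the nitrile ylide `O=[N+]([O-])c1ccc([C:9]#[N+:1][CH2-:6])cc1`. Its C9 carries a benzene ring with a nitro group in the para position, and a triple bond joins C9 to the nitrogen N1. N1 bears a formal positive charge and holds C6, a methylene end with a formal negative charge. Its partner is the alkyne `c1coc([C:7]#[CH:8])c1`. Here C7 carries a furan ring, attached through the ring carbon next to the furan oxygen, and C8 carries one hydrogen, so the triple bond C7-C8 stands at the end of the chain.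

Which end of the ylide meets which end of the alkyne? Read the labels. C9, the carbon with the benzene ring, bonds to C7, the carbon with the furan ring. The methylene end C6 bonds to C8, the carbon with the hydrogen. No bond of the benzene ring, the nitro group or the furan ring changes.

What is new in the product `O=[N+]([O-])c1ccc([C:9]2=[N:1][CH2:6][CH:8]=[C:7]2c2ccco2)cc1`? It has a five-membered ring of four carbons and one nitrogen, closed by C9-C7 and C6-C8. In that ring C7-C8 is a double bond, and the carbon-nitrogen triple bond of the ylide has become a double bond. C9 bears the benzene ring, C7 the furan ring, C8 its one hydrogen and C6 two hydrogens, and the formal charges on N1 and C6 are gone.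

Both barriers count from the separated molecules, at B3LYP-D3(BJ)/def2-SVP, with geometries and harmonic frequencies of that level, as ideal gases at 298.15 K and 1 atm each; in this class two molecules meet at the saddle point. From electronic to Gibbs free energy a barrier adds three changes: zero-point energy, thermal enthalpy, and entropy times minus the temperature. A correction of +13.2 kcal/mol leads from 2.1 kcal/mol in electronic energy to 15.3 kcal/mol in free energy. Two molecules become one unit at the saddle point, so free motion turns into vibration: the entropy term alone comes to +12.8 kcal/mol. Over 31 counted reactions of the class: a median of +12.4 kcal/mol, +11.3 kcal/mol to +13.9 kcal/mol for four in five; here it lies inside that range. Adding 12.4 kcal/mol to the electronic barrier of each of these reactions gave the one in free energy to within 1.5 kcal/mol in at least four cases in five: the margin to keep. 2.1 kcal/mol plus 12.4 kcal/mol makes 14.5 kcal/mol; computed: 15.3 kcal/mol; the gap, 0.8 kcal/mol, lies inside the margin.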